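`CO[C:7]1=[C:5](c2ccccn2)[CH2:2][N:1]=[N:8][CH2:4]1>>CO[C:7]([C:5](c1ccccn1)=[CH2:2])=[CH2:4].[N:1]#[N:8]`

`CO[C:7]1=[C:5](OC(C)(C)C)[CH2:2][N:1]=[N:8][CH2:4]1>>CO[C:7]([C:5](OC(C)(C)C)=[CH2:2])=[CH2:4].[N:1]#[N:8]`

The two reactions drawn here belong to one class: read from left to right, each is a retro-Diels-Alder loss of dinitrogen from a 3,6-dihydropyridazine to a diene.

The single change between the two structures is the group on C5: the 2-pyridyl member carries a pyridine ring, joined through the ring carbon beside its nitrogen, and the tert-butoxy member carries an oxygen bearing a tertiary butyl group. Each reactant is a six-membered ring with two adjacent nitrogen atoms and one carbon-carbon double bond. Going round the ring, the methylene carbon C2 is bonded to N1, N1 is double-bonded to N8, N8 is bonded to the methylene carbon C4, C4 to C7, C7 is double-bonded to C5, and C5 closes the ring to C2. In both members C7 bears a methoxy group. In both reactions two bonds break, C2-N1 and C4-N8, and the ring opens. In the same step, C2-C5 and C7-C4 each rise to a double bond, C5-C7 drops to a single bond, and N8-N1 rises to a triple bond. C5 keeps all its neighbours and stands next to C2, a carbon that loses its bond to nitrogen. The products are dinitrogen, from N1 and N8, and an open-chain diene with the carbon sequence C2, C5, C7, C4, ending in methylene groups at C2 and C4.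

A barrier means, for both members, the height above the reactant at its lowest located minimum; the geometries come from B3LYP-D3(BJ)/def2-SVP for both levels; electronic energy and the gas phase hold for every barrier here; a gap is called only where it is larger than 1.0 kcal/mol.

At B3LYP-D3(BJ)/def2-SVP the calculation gives 10.5 kcal/mol for the 2-pyridyl member and 11.4 kcal/mol for the tert-butoxy member; at 0.9 kcal/mol apart the two are too close to call.

At ωB97M-V/def2-TZVP one finds a barrier of 13.7 kcal/mol for the 2-pyridyl member and of 15.2 kcal/mol for the tert-butoxy member; the 2-pyridyl member's is the lower by 1.5 kcal/mol.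

Going from B3LYP-D3(BJ)/def2-SVP to ωB97M-V/def2-TZVP, the barrier of the 2-pyridyl member moves by +3.2 kcal/mol, that of the tert-butoxy member by +3.8 kcal/mol; the gap, the tert-butoxy member's barrier less the 2-pyridyl member's, goes from +0.9 kcal/mol to +1.5 kcal/mol: a move of 0.6 kcal/mol.

With 315 pairs of 253 reactions of this class counted, a single barrier moves by a median of 3.4 kcal/mol, the gap of a pair by a median of 0.4 kcal/mol, signs left aside; eight of ten gaps keep within 0.8 kcal/mol; of the 144 pairs whose gap is called at B3LYP-D3(BJ)/def2-SVP, the order is kept at ωB97M-V/def2-TZVP by 120, turned round by none and too close to call for 24; this pair is among those counted.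

Should a further pair of this class come up, the gap at ωB97M-V/def2-TZVP is usually found within 0.8 kcal/mol of the gap at B3LYP-D3(BJ)/def2-SVP; the barriers themselves move at least twice as far: 3.4 kcal/mol in the median against 0.4 kcal/mol; the 0.8 kcal/mol comes from the spread of the gaps' moves and holds nothing of the error of either level.

Here the gap moves by 0.6 kcal/mol and so lies within the 0.8 kcal/mol that eight of ten keep; the order of the two is too close to call at B3LYP-D3(BJ)/def2-SVP and called at ωB97M-V/def2-TZVP, with the 2-pyridyl member the lower.

How often such an estimate holds was counted on some computed cases of the class; for further cases it may hold less often.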